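`[CH3:2][c:4]1ccc[c:9]([CH3:10])[c:1]1-[c:3]1[cH:5]c2c(c(-c3nc(c([nH]3)C)C)[c:7]1[O:6]C)OCC2`

The groups beside the bond C3-C1 set the terms of this case: `[CH3:2][c:4]1ccc[c:9]([CH3:10])[c:1]1-[c:3]1[cH:5]c2c(c(-c3nc(c([nH]3)C)C)[c:7]1[O:6]C)OCC2`. Of the four atoms beside the axis, C5 bears a hydrogen, C7 bears a methoxy group, C4 bears a methyl group and C9 bears a methyl group. That bond is the moving part; it joins the methyl-bearing benzene ring to a benzene ring fused to an oxygen-containing ring, and the carbon next to C7 holds a dimethylimidazole. The motion is a rotation about the bond linking two aromatic rings, through the plane. In the flat form C7 lines up with C4, and C5 with C9. Both energies and geometries were computed with a neural network potential, OrbMol v2.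

Seeing the drawing alone, the forecaster read a biaryl with every ortho position but C5 occupied by a heavier group. The methyl groups on one ring and the oxygen on the other were expected to hold the rings nearly perpendicular, with conjugation gaining little and the unequal ortho groups nudging the angle only a little. In the flat form the forecaster saw the methyl on C4 forced past O6 and the methyl on C9 past H5 at once, and judged the contact with oxygen the worse of the pair, though oxygen is smaller than a carbon group. The methoxy methyl seemed pinned by the neighbouring imidazole-bearing carbon, leaving O6 compact but unable to lean away. Relief was thought to come from opened angles at C1 and C3, a bent and stretched inter-ring bond, puckered rings and geared methyl rotation. On that reasoning the forecaster placed the barrier well above that of a pair with fewer ortho groups but under that of a fully substituted pair.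

The potential approximates ωB97M-V with def2-TZVPD. The calculation followed the turn about C3-C1 from the first minimum through the transition state to the second minimum. The twist of one ring against the other is about 75° in the first minimum, 8° at the saddle point and about 75° in the second minimum. For the twist at the start the guess stood at 87°, about 12° too wide. Counting starts at the starting form, in gas-phase electronic energy. The path requires a climb of 34.1 kcal/mol to the saddle point. The path started from one starting conformer. For the barrier the guess came to 17.0 kcal/mol, 17.1 kcal/mol too low.

The geometry at the transition state can be read edge by edge. On the edge where C7 faces C4, the closest contact at the transition state is O6···H2 at 2.27 Å. Where C5 passes C9, H5···H10 closes to 1.94 Å in the transition structure. The torsion C7-C3-C1-C9 is 178° at the transition state. Attention then moves to the bond and the angle beside it. In the first minimum C3-C1 is 1.49 Å, at the transition state 1.51 Å, in the second minimum 1.49 Å. The angle C3-C1-C9 is 120° in the first minimum, 118° at the transition state and 120° in the second minimum. The end points of the path can be compared directly. The end minus the start is 0.0 kcal/mol, too little to call one the lower. One ring is symmetric about the axis in the drawing, so a turn in the opposite sense brings equivalent atoms together; it was not computed.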